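Both members carry a cyano group on one carbon of a cyclopropane ring. In `C[C:2]1([C:3]#[N:5])CC1>>C[C:2]1([N+:5]#[C-:3])CC1` and in `C1C[CH:2]1[C:3]#[N:5]>>C1C[CH:2]1[N+:5]#[C-:3]` the ring carbon C2 is joined to the cyano carbon C3, and C3 to N5. C2-C3 breaks and C2-N5 forms, and the three labelled atoms make a ring of three at the transition state.

What is changed? The fourth group on C2 is a methyl group in `CC1(C#N)CC1` and a hydrogen in `N#CC1CC1`. The change sits directly on an atom that exchanges one bond for another.

What would one expect from that? The forecaster pictured the cyano group swinging side-on across the ring carbon. It reasoned that the swinging group would take up negative charge and that the ring carbon would turn partly cationic. The forecaster argued that a methyl group should stabilize such a carbon, and that the gain would appear mainly at the transition state. It thought that the tilting of the cyano group away from the methyl group might help a little in the same direction. The forecaster judged that the charge separation would be only partial, so the gap was expected to stay small.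

How high are the barriers? For the energies, barriers are counted from the minimum at the reactant end of the path; unless something else is named they are given in electronic energy, in the gas phase, at ωB97M-V/def2-TZVP//B3LYP-D3(BJ)/def2-SVP. On the direction, the blind forecast that the methyl member would have the lower barrier holds: the barrier in electronic energy above the minimum at the reactant end of the path at ωB97M-V/def2-TZVP//B3LYP-D3(BJ)/def2-SVP in the gas phase for the hydrogen member, 61.4 kcal/mol, is higher than that for the methyl member, 59.6 kcal/mol. From one member to the other, the barrier in electronic energy above the minimum at the reactant end of the path at ωB97M-V/def2-TZVP//B3LYP-D3(BJ)/def2-SVP in the gas phase of the methyl member lies 1.8 kcal/mol below that of the hydrogen member. On the size, the blind forecast of 2.5 kcal/mol for the gap by which the methyl member would lie below the other, both barriers taken in electronic energy above the minimum at the reactant end of the path at ωB97M-V/def2-TZVP//B3LYP-D3(BJ)/def2-SVP in the gas phase, came out 0.7 kcal/mol too large, which counts as a hit.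

How long is the breaking bond at each transition state? The calculation gives that C3-C2 at the transition state of the hydrogen member, 1.69 Å, and C2-C3 at the transition state of the methyl member, 1.72 Å, are about the same. For the forming bond, N5-C2 at the transition state of the hydrogen member, 1.83 Å, and C2-N5 at the transition state of the methyl member, 1.85 Å, are about the same.

How far have the bonds come? Here by bond order is meant the Wiberg bond order in the IAO basis, at B3LYP-D3(BJ)/def2-SVP. By that count, the mean share of their change in bond order that the two forming and breaking bonds have made at the transition state of the hydrogen member, 41%, and that at the transition state of the methyl member, 42%, are about the same. On the evenness of the two changes, the synchronicity at the transition state of the hydrogen member, 0.99, and that at the transition state of the methyl member, 0.95, are about the same. As to the place on the path, the transition state is central in both members.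

Where does the step end? The calculation finds that the reaction energy in electronic energy between the minima at the two ends of the path at ωB97M-V/def2-TZVP//B3LYP-D3(BJ)/def2-SVP in the gas phase for the hydrogen member, 21.5 kcal/mol, is higher than that for the methyl member, 20.2 kcal/mol.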